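How high is the barrier when the alkene on this palladium cation joins the aryl carbon? The drawing gives the step: `[Pd+:2]<-1<-2(<-[CH:6](=[CH2:3]2)C#N)(<-[P:5](C)(CCC[P:4]1(C)C)C)[c:1]1c(cnn(C(C)(C)C)c1=O)OCc1ccc2ccccc2c1>>[Pd+:2]<-1<-2([C@@H:6]([CH2:3][c:1]31c(OCc1ccc4c(cccc4)c1)cnn(c3=O)C(C)(C)C)C#N)<-[P:4](CCC[P:5]2(C)C)(C)C`

In kind, the step is an insertion of an alkene into a bond between cationic palladium and an aryl carbon. Arrows mark ligand atoms that lend electrons to the metal, and neighbouring carbons with arrows are held side-on as one unit. Behind both geometries and energies stands a neural network potential named OrbMol v2. At the start Pd2 holds bis(dimethylphosphino)propane. The same metal holds the side-on alkene C6-C3, with a cyano group on C6, and C1 of a pyridazinone ring; the ring neighbours of C1 are a carbonyl carbon and a carbon bearing a naphthylmethoxy group, and a ring nitrogen carries a tert-butyl group. The whole holds a single positive charge overall, with no counterion. At the start C1 stands across Pd2 from P5, at the end C6 from P4; forms with the ligands rearranged were left out. At the start the alkene already lies in the plane of the other ligands, and the cost of turning it from an upright form is not counted. Just this step of the cycle was computed. In the drawing C1-C3 forms while Pd2-C3 breaks and Pd2-C1 loosens; C6-C3 drops from a double to a single bond, and Pd2-C6 turns from an arrow into a single bond. In the end structure C3 carries the ring, while C6 carries Pd2 and the cyano group. At the end C1 still fills a site on Pd2, and the drawing gives this looser hold as an arrow.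

The forecaster had the structures, the type of step, the method and a remark on the start, but no number. The forecaster saw two electron-rich phosphino donors in a chelate, with P5 opposite C1 already weakening the hold of Pd2 on C1. With the alkene lying in the plane from the outset, it pictured a direct migration that needed no costly rotation. It reasoned that the cationic charge and the cyano group made the alkene a good acceptor, and it judged C3, the unsubstituted and less hindered end, to be the more electrophilic site, leaving Pd2 on C6, where the cyano group stabilised the metal-carbon bond. It further reasoned that the two ortho groups held the ring roughly perpendicular to the coordination plane, which placed its pi system well for attack on C3 and relieved crowding, yet it counted the electron-poor ring a weaker migrating group, and with the stable starting complex it settled on a moderate barrier. The forecaster took the saddle point to be early to central, with the metal keeping its hold on the ipso carbon and that bond stretched only modestly. It judged the product clearly downhill, as a pi bond gave way to a sigma bond and a side-on contact between Pd2 and the ring filled the vacant site.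

The calculation follows the new bond first. In the reactant form C1-C3 is 2.63 Å, at the transition state 2.05 Å, in the product form 1.52 Å. The guess of 2.00 Å for C1-C3 at the transition state came out 0.05 Å too short. Pd2-C1 passes from 2.06 Å in the reactant form to 2.11 Å at the transition state. The guess of 2.13 Å for Pd2-C1 in the transition structure came out 0.02 Å too long. Pd2-C3 is 2.42 Å at the saddle point, against 2.39 Å in the reactant form and 2.71 Å in the product form. Pd2-C6 is 2.16 Å in the transition structure and 2.08 Å in the product form. C6-C3 is 1.42 Å at the transition state, against 1.36 Å in the reactant form and 1.53 Å in the product form. Pd2-P5 goes from 2.39 Å through 2.30 Å in the transition state to 2.26 Å. In the reactant form Pd2-P4 is 2.27 Å, at the saddle point 2.29 Å, in the product form 2.38 Å. OrbMol v2 approximates ωB97M-V/def2-TZVPD; a small network trained at that level on like steps corrected its electronic energies. The energies of the step come next. The scale is gas-phase electronic energy, from the starting minimum. The insertion passes over a 5.7 kcal/mol barrier. A single starting conformer lies behind the barrier. For the barrier the forecast stood at 14.0 kcal/mol, 8.3 kcal/mol too high. The second minimum sits 19.7 kcal/mol below the first, leaving a return barrier of 25.4 kcal/mol. On end minus start the forecaster gave -17.0 kcal/mol, which is 2.7 kcal/mol too high.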